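`C=C[N:2]=[N+:5]=[N-:3].NC(=O)[CH:6]=[CH2:9]`

Which quantity at the transition state goes along with the barrier when twelve azides add to one alkene: the N3-C6 distance, the charge on N2, or neither?

Start with what all twelve share. The partner is always `[CH2:9]=[CH:6]C(N)=O`. Its two alkene carbons are C6, which carries the amide group, and C9, the methylene end. The azide brings three nitrogens in a row: N2 carries the group that varies, N5 stands in the middle, and N3 is the free end. The vinyl case serves as my template: `C=C[N:2]=[N+:5]=[N-:3].NC(=O)[CH:6]=[CH2:9]>>C=C[N:2]1[N:5]=[N:3][C@H:6](C(N)=O)[CH2:9]1`. Two bonds form, N2-C9 and N3-C6. C9-C6 drops to a single bond, and N2-N5 drops to a single bond. The product has a five-membered ring made of N2, N5, N3, C6 and C9. At the transition state the reacting atoms form a ring of five atoms in every member.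

What differs is the group on N2, and it sits directly on a reacting atom. As drawn, the members fall into three sorts. Five have a saturated carbon on N2: methyl, allyl, methoxymethyl, isopropyl and tert-butyl, the last being `CC(C)(C)[N:2]=[N+:5]=[N-:3]`. In that sort the carbon on N2 carries only hydrogens in methyl, one further carbon in allyl, an oxygen in methoxymethyl, two methyl groups in isopropyl and three in tert-butyl. Six have a benzene ring carbon on N2. In 2-chlorophenyl, `[N-:3]=[N+:5]=[N:2]c1ccccc1Cl`, the chlorine sits right next to that ring carbon. The 4-fluorophenyl and 4-chlorophenyl members carry the halogen straight across the ring from it, and 3-fluorophenyl and 3-chlorophenyl carry it between those two places. Pentafluorophenyl, `[N-:3]=[N+:5]=[N:2]c1c(F)c(F)c(F)c(F)c1F`, has fluorine on all five remaining ring carbons. The vinyl member, `C=C[N:2]=[N+:5]=[N-:3]`, stands alone, with N2 on a carbon of a carbon-carbon double bond.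

How high is each barrier, and do these three sorts show up in the sequence? Unless something else is named, an energy here is an electronic energy at ωB97M-V/def2-TZVP on geometries from B3LYP-D3(BJ)/def2-SVP in the gas phase, and a barrier is counted from the separated molecules. In rising order of the barrier in electronic energy above the separated molecules at ωB97M-V/def2-TZVP//B3LYP-D3(BJ)/def2-SVP in the gas phase: the isopropyl member, 13.4 kcal/mol, and the methoxymethyl member, 13.7 kcal/mol, and the allyl member, 13.8 kcal/mol, and the tert-butyl member, 13.9 kcal/mol, and the 2-chlorophenyl member, 14.0 kcal/mol, and the methyl member, 14.2 kcal/mol, and the pentafluorophenyl member, 14.3 kcal/mol, about the same; the 4-fluorophenyl member, 15.9 kcal/mol, and the 4-chlorophenyl member, 16.0 kcal/mol, and the 3-chlorophenyl member, 16.1 kcal/mol, and the 3-fluorophenyl member, 16.2 kcal/mol, and the vinyl member, 16.6 kcal/mol, about the same. The spread comes to a range of 3.2 kcal/mol between the lowest and the highest value of the barrier in electronic energy above the separated molecules at ωB97M-V/def2-TZVP//B3LYP-D3(BJ)/def2-SVP in the gas phase in the series.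

Does the reaction energy change along with the barrier? Three members from different sorts will do for a look. The calculation gives a reaction energy of -35.2 kcal/mol in electronic energy between the separate, relaxed molecules of the two sides at ωB97M-V/def2-TZVP//B3LYP-D3(BJ)/def2-SVP in the gas phase for the vinyl member. Beside it stands a reaction energy of -31.9 kcal/mol in electronic energy between the separate, relaxed molecules of the two sides at ωB97M-V/def2-TZVP//B3LYP-D3(BJ)/def2-SVP in the gas phase for the tert-butyl member. Then comes a reaction energy of -32.0 kcal/mol in electronic energy between the separate, relaxed molecules of the two sides at ωB97M-V/def2-TZVP//B3LYP-D3(BJ)/def2-SVP in the gas phase for the pentafluorophenyl member. Across the series the barrier in electronic energy above the separated molecules at ωB97M-V/def2-TZVP//B3LYP-D3(BJ)/def2-SVP in the gas phase shows no usable straight-line relation with the reaction energy in electronic energy between the separate, relaxed molecules of the two sides at ωB97M-V/def2-TZVP//B3LYP-D3(BJ)/def2-SVP in the gas phase.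

Now the transition state itself. By bond order is meant the Wiberg bond order in the IAO basis, by charge the IAO charge, at B3LYP-D3(BJ)/def2-SVP. The transition state is early in all twelve members.

Which of the two new bonds has come further, and what do the two distances look like across the sorts? N2-C9 at the transition state of the pentafluorophenyl member, 2.09 Å, is shorter than N3-C6, 2.19 Å, and at the transition state of the pentafluorophenyl member, N2-C9 and N3-C6 are about equally far along. N3-C6 at the transition state of the 2-chlorophenyl member, 2.19 Å, is longer than N2-C9, 2.07 Å, and N2-C9 and N3-C6 are about equally far along at the transition state of the 2-chlorophenyl member. N3-C6 at the transition state of the vinyl member, 2.23 Å, is longer than N2-C9, 2.09 Å, and N2-C9 and N3-C6 are about equally far along at the transition state of the vinyl member. The members with a saturated carbon on N2 come next. N3-C6 at the transition state of the isopropyl member, 2.26 Å, is longer than N2-C9, 2.03 Å. N2-C9 at the transition state of the methyl member, 2.05 Å, is shorter than N3-C6, 2.27 Å. N3-C6 at the transition state of the tert-butyl member, 2.22 Å, is longer than N2-C9, 2.05 Å.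

Does the N3-C6 distance at the transition state go along with the barrier?

Among the twelve members, in sixteen of the eighteen pairs that differ in both, the lower barrier in electronic energy above the separated molecules at ωB97M-V/def2-TZVP//B3LYP-D3(BJ)/def2-SVP in the gas phase goes with the longer N3-C6 distance at the transition state, in the other two with the shorter; in seventeen further pairs the barrier differs though that distance does not.

Now the charges on N2. The calculation finds N2 with a charge of -0.20 e at the transition state of the methoxymethyl member, N2 with a charge of -0.18 e at the transition state of the isopropyl member and N2 with a charge of -0.15 e at the transition state of the vinyl member. Alongside these stand N2 with a charge of -0.19 e at the transition state of the tert-butyl member and N2 with a charge of -0.16 e at the transition state of the pentafluorophenyl member.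

Does the charge on N2 at the transition state go along with the barrier?

Among the twelve members, in every pair that differs in both, the lower barrier in electronic energy above the separated molecules at ωB97M-V/def2-TZVP//B3LYP-D3(BJ)/def2-SVP in the gas phase goes with the more negative charge on N2 at the transition state; in seventeen further pairs the barrier differs though that charge does not.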